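The groups on and next to the reacting atoms can be read from the reaction as drawn: `C/[N:7]=[C:1](\N)[N:4](O)[C:8](C)=O>>C[N:7]([C:8](C)=O)/[C:1](N)=[N:4]/O`.

In this step a carbon-nitrogen bond forms, a carbon-nitrogen bond breaks, a carbon-nitrogen single bond becomes a double bond and a carbon-nitrogen double bond becomes a single bond; the steps of its class, steps that start from one molecule, taken from a public data set and computed anew, all share this pattern of bonds between the same elements. For the class it counts which bonds change and which of them share an atom, nothing else in the molecule; no member has more than 9 non-hydrogen atoms.

What does the reactant carry at these atoms? C1 bears three nitrogens: N7, joined to it by the double bond and carrying a methyl group; N4, joined to it by a single bond; and the nitrogen of an amino group. N4 also carries a hydroxyl group and an acetyl group, whose carbonyl carbon is C8. The reactant's acyl carbon thus stands on the nitrogen that bears the hydroxyl group, two bonds from C1.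

Which bonds change, and between which atoms? The N4-C8 bond breaks and the C8-N7 bond forms. The acetyl group ends on N7 in place of N4. The N4-C1 bond rises to a double bond, and the C1-N7 bond drops to a single bond.

What do the reacting atoms make at the saddle point? There C1, N4, C8 and N7 form a ring of four atoms.

What is new in the product? N7 bears three carbons: the methyl carbon, C1 and C8. N4 bears C1 and its hydroxyl oxygen.

In this class one molecule passes through the saddle point; its barriers here are measured from the minimum at the reactant end of the path, at B3LYP-D3(BJ)/def2-SVP, gas phase, on that level's own geometries and harmonic frequencies. To the electronic barrier is added the change in zero-point energy, the energy that a molecule's vibrations keep even at absolute zero.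

This step's barrier goes from 22.7 kcal/mol in electronic energy to 22.5 kcal/mol with zero-point energy: by -0.2 kcal/mol.

The class is counted over 76 steps: their median correction is -2.2 kcal/mol, and four in five of them fall between -3.1 kcal/mol and -1.5 kcal/mol; the step told here lies over that range.

The rule to carry over: electronic barrier less 2.2 kcal/mol gives the barrier with zero-point energy, within 0.9 kcal/mol for at least four in five counted steps.

The rule's answer for this step is 20.5 kcal/mol, the calculated barrier 22.5 kcal/mol; they part by 2.0 kcal/mol: outside the margin.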